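Faced with `CC(C)[C:6]1=[CH:4][C:8](=O)[C@H:5]1Cl>>CC(C)/[C:6]([CH:4]=[C:8]=O)=[CH:5]/Cl`, the forecaster thought of C8-C5 breaking, with the two ends of that bond rotating. The step drawn here, read from left to right, is an electrocyclic ring opening of a cyclobutenone to a vinylketene. What can the drawing settle by itself? On the left, C5 carries the chlorine and a hydrogen, C6 the isopropyl group and C8 the carbonyl oxygen. On the right, C8-C5 is gone, C6-C5 rises to a double bond, C8-C4 rises to a double bond and C4-C6 drops to a single bond.

What would decide the barrier? The forecaster inferred from the drawn product an inward turn of the chlorine at C5 and an outward turn of its hydrogen. The forecaster argued that a halogen with lone pairs should prefer the outward turn. Forced inward, the chlorine would give up the help of the outward path and would meet a repulsive contact with the ketene arm. The barrier should therefore lie somewhat above that of an unsubstituted cyclobutenone. How far would C8-C5 have to go? The forecaster expected it to stretch past a normal single-bond length before the ring counts as opened. The forecaster reasoned that the product would gain its stabilisation only with full conjugation, so the transition state should sit midway along the path.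

Those are claims to be tested, and the energies need a convention first. Barriers are counted from the reactant at its lowest located minimum; unless something else is named they are given in electronic energy, in the gas phase, at ωB97M-V/def2-TZVP//B3LYP-D3(BJ)/def2-SVP. What separates the two ends of the step? The calculation arrives at a reaction energy of -0.7 kcal/mol in electronic energy between the separate, relaxed molecules of the two sides at ωB97M-V/def2-TZVP//B3LYP-D3(BJ)/def2-SVP in the gas phase. And how high is the climb between them? The computed answer is a 35.4 kcal/mol barrier in electronic energy above the reactant at its lowest located minimum at ωB97M-V/def2-TZVP//B3LYP-D3(BJ)/def2-SVP in the gas phase. The blind forecast of 31.0 kcal/mol for the barrier in electronic energy above the reactant at its lowest located minimum at ωB97M-V/def2-TZVP//B3LYP-D3(BJ)/def2-SVP in the gas phase came out 4.4 kcal/mol too low.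

Does anything interrupt the path on the way up? The path runs in one stage.

Now the breaking bond itself, where it starts and where it stands at the saddle point. The path starts from a C8-C5 distance of 1.57 Å at the reactant end of the path and reaches a C8-C5 distance of 2.17 Å at the transition state. The forecast of 2.10 Å for C8-C5 came out 0.07 Å too short, which counts as a hit.

That leaves the electrons: where does the charge sit, and how far has each bond come? By bond order is meant the Wiberg bond order in the IAO basis, by charge the IAO charge, at B3LYP-D3(BJ)/def2-SVP. On the carbonyl carbon, the calculation shows a charge of 0.37 e on C8 at the reactant end of the path and a charge of 0.42 e on C8 at the transition state. On the chlorine-bearing carbon, it shows a charge of -0.15 e on C5 at the reactant end of the path and a charge of -0.27 e on C5 at the transition state. The saddle point has C8-C5 with a bond order of 0.38. The three bonds of the carbon chain show C8-C4 with a bond order of 1.35, C6-C5 with a bond order of 1.32 and C4-C6 with a bond order of 1.38. Put as progress, C8-C5 has made 62% of its change in bond order. The blind forecast that the transition state would be central does not hold: the transition state is late.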